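The question is this: in `C[C@@:2]1([CH:7]=O)[CH:6]=[CH:5][CH:4]=[C:9]1Cl>>C[C:2]1=[CH:6][CH:5]=[CH:4][C@:9]1(Cl)[CH:7]=O`, which bonds have to change, and what does each labelled atom bear on either side of the arrow?

As drawn, from left to right, this step is a [1,5]-sigmatropic shift of an acyl group around a cyclopentadiene ring.

C7-C9 forms and C7-C2 breaks: these are the one bond to be made and the one bond to be broken. C7 is the carbon of the formyl group, and it bears one hydrogen and a doubly bonded oxygen on both sides of the arrow. Its partner in the ring is C2 on the left and C9 on the right.

The reactant is a five-membered carbon ring of C2, C6, C5, C4 and C9. C2 is the saturated ring atom and the stereocentre: it bears a methyl group and the formyl group, and its ring neighbours are C6 and C9. The two ring double bonds are C5-C6 and C9-C4. C6, C5 and C4 each bear one hydrogen, and C9 bears a chlorine atom. C2 and C9 are direct neighbours, joined by a single bond on both sides of the arrow.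

The four remaining changes lie in the ring. C9-C4 drops to a single bond, and C5-C6 drops to a single bond. C2-C6 rises to a double bond, and C4-C5 rises to a double bond. The methyl group stays on C2, the chlorine atom stays on C9, and every hydrogen stays on its carbon.

The product is an isomer of the reactant with the same five-membered ring. Its new bond is C7-C9, and C9 is now the saturated ring atom and the stereocentre, bearing the chlorine atom and the formyl group. C2 now bears the methyl group alone.

Both barriers count from the reactant at its lowest located minimum, at B3LYP-D3(BJ)/def2-SVP in the gas phase, with geometries and harmonic frequencies of that level; in this class one molecule passes through the saddle point.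

Zero-point energy is what a molecule's vibrations keep at absolute zero; a barrier takes in its change from starting point to saddle point.

The barrier goes from 16.7 kcal/mol in electronic energy to 15.6 kcal/mol with zero-point energy: by -1.1 kcal/mol.

In the 145 reactions counted for this class the median correction is -1.0 kcal/mol, four in five from -1.5 kcal/mol to -0.8 kcal/mol.

For a further reaction of the class: its electronic barrier less 1.0 kcal/mol, margin 0.5 kcal/mol: enough in at least four of five counted reactions.

What the median correction gives here, 15.7 kcal/mol, misses the computed 15.6 kcal/mol by 0.1 kcal/mol: inside the margin.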